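`C[N+:7](C)([CH2:5][CH3:3])[CH-:6][c:1]1cccc(F)c1`

Question: what is the barrier of the step below, and which number does that word stand for?

Nitrogen N7 bears a formal positive charge and carries two methyl groups, an ethyl group attached through C5, and the carbon C6. C6 bears the formal negative charge, one hydrogen and a fluorophenyl ring attached at C1. H3 sits on C3, the end carbon of the ethyl group. The step as drawn is `C[N+:7](C)([CH2:5][CH3:3])[CH-:6][c:1]1cccc(F)c1>>[CH2:3]=[CH2:5].C[N:7](C)[CH2:6][c:1]1cccc(F)c1`.

As drawn, from left to right, this step is an alpha',beta elimination of a free ammonium ylide over five centres, the ylide carbon taking the beta hydrogen, giving an alkene and a tertiary amine.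

H3-C6 forms, H3-C3 breaks and C5-N7 breaks; C3-C5 rises to a double bond. The forecaster reasoned that the aryl ring on C6 would spread the negative charge and that the fluorine would help somewhat. It reasoned that this carbanion would be a weaker base, which would make taking H3 from C3 harder. The forecaster thought that this would keep the barrier from being very low. The forecaster argued that the positive charge on N7 should pull the barrier down, since it would stabilise negative charge developing on C3. For the energy of the whole step, the forecaster pictured a reactant with separated charges. It reasoned that a normal carbon-hydrogen bond, a nitrogen lone pair and a carbon-carbon double bond should release more energy than breaking C5-N7 and H3-C3 would cost.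

The barrier now needs a number. Energies are given in electronic energy at ωB97M-V/def2-TZVP//B3LYP-D3(BJ)/def2-SVP in the gas phase, unless something else is named, and a barrier is counted from the reactant at its lowest located minimum. For this step the calculation gives a barrier of 19.5 kcal/mol in electronic energy above the reactant at its lowest located minimum at ωB97M-V/def2-TZVP//B3LYP-D3(BJ)/def2-SVP in the gas phase. The blind forecast of 24.0 kcal/mol for the barrier in electronic energy above the reactant at its lowest located minimum at ωB97M-V/def2-TZVP//B3LYP-D3(BJ)/def2-SVP in the gas phase lies 4.5 kcal/mol over the calculated value.

The answer also depends on the level of theory. Across levels, keeping the structures of the saddle point and of the minima on both sides as B3LYP-D3(BJ)/def2-SVP gave them, the barrier in electronic energy above the reactant at its lowest located minimum in the gas phase is 9.6 kcal/mol at B3LYP-D3(BJ)/def2-SVP, 9.8 kcal/mol at B3LYP-D3(BJ)/6-31G(d), 18.8 kcal/mol at M06-2X/6-311+G(d,p) and 19.5 kcal/mol at ωB97M-V/def2-TZVP. Two shifts complete the comparison. Set against B3LYP-D3(BJ)/def2-SVP, B3LYP-D3(BJ)/6-31G(d)//B3LYP-D3(BJ)/def2-SVP moves the barrier, counted from the reactant at its lowest located minimum, by 0.2 kcal/mol, which counts as about the same, both in electronic energy in the gas phase. Next, set against B3LYP-D3(BJ)/def2-SVP, M06-2X/6-311+G(d,p)//B3LYP-D3(BJ)/def2-SVP raises the barrier, counted from the reactant at its lowest located minimum, by 9.2 kcal/mol, both in electronic energy in the gas phase.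

The step then leads to its products. The path ends with a reaction energy of -30.5 kcal/mol in electronic energy between the minima at the two ends of the path at ωB97M-V/def2-TZVP//B3LYP-D3(BJ)/def2-SVP in the gas phase. The same two minima also have a reaction energy of -29.9 kcal/mol in electronic energy between the minima at the two ends of the path at B3LYP-D3(BJ)/def2-SVP in the gas phase. The separate molecules come with a reaction energy of -27.1 kcal/mol in electronic energy between the separate, relaxed molecules of the two sides at ωB97M-V/def2-TZVP//B3LYP-D3(BJ)/def2-SVP in the gas phase. The blind forecast of -45.0 kcal/mol for the reaction energy in electronic energy between the separate, relaxed molecules of the two sides at ωB97M-V/def2-TZVP//B3LYP-D3(BJ)/def2-SVP in the gas phase lies 17.9 kcal/mol under the calculated value.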